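What happens between these two molecules when they react, and what margin should I keep on the barrier of a step like this one?

Let us read the groups off the drawing: `COC(=O)[N-:6][N+:3](C)=[CH2:7].N#CC[C:8]#[CH:5]>>COC(=O)[N:6]1[N:3](C)[CH2:7][C:8](CC#N)=[CH:5]1`.

The step drawn here, read from left to right, is a 1,3-dipolar cycloaddition of an azomethine imine to an alkyne.

In the azomethine imine, N6 carries the negative formal charge and a methoxycarbonyl group. Its neighbour N3 carries the positive formal charge and a methyl group, and it is double-bonded to C7, a methylene carbon with two hydrogens. The other molecule is a terminal alkyne: C5 bears one hydrogen, and C8 bears a cyanomethyl group, a methylene carbon joined to the cyano group. Two bonds form: C7-C8 joins the methylene end to the substituted alkyne carbon, and N6-C5 joins the negatively charged nitrogen to the terminal alkyne carbon. C7-N3 drops to a single bond, and C8-C5, drawn triple in the alkyne, is drawn double in the product. The product is neutral, with no formal charge on either nitrogen, and it holds a five-membered ring of N6, N3, C7, C8 and C5.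

The geometries are those optimised in the gas phase, and a solvent model enters by single-point energies on them; a barrier is counted from the separated molecules; all barriers rest on electronic energies from B3LYP-D3(BJ)/def2-SVP. For this step the calculation gives a barrier of 5.6 kcal/mol in a conductor-like polarizable continuum model of acetonitrile and of 4.7 kcal/mol in the SMD (solvation model based on density) continuum model of acetonitrile; that makes a shift of -0.9 kcal/mol. Looking at all 207 counted steps of this class, eight of ten shifts lie from -1.3 kcal/mol to -0.3 kcal/mol, around a median of -0.7 kcal/mol; this step belongs to those counted and lies within that span. For a further step that belongs to this class, the estimate of the barrier in the SMD model of acetonitrile is the value in the conductor-like model of acetonitrile less 0.7 kcal/mol, plus or minus 0.6 kcal/mol, the span's greatest distance from the median; the margin tells how well the one model's barrier can stand in for the other's, nothing on either model's accuracy; with 0.6 kcal/mol of margin on 0.7 kcal/mol, eight cases of ten share the sign of the shift, while its size runs from -1.3 kcal/mol to -0.3 kcal/mol. Worked through for this step, 5.6 kcal/mol less 0.7 kcal/mol equals 4.9 kcal/mol; the calculation in the SMD model of acetonitrile gives 4.7 kcal/mol, so that 0.2 kcal/mol lies between the two, inside the margin; the barrier in the conductor-like model of acetonitrile, left as it is, lies 0.9 kcal/mol from the value computed in the SMD model of acetonitrile.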